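`[CH:4]#[N+:8][O-:7].c1coc([CH:5]=[O:3])n1>>c1coc([C@H:5]2[O:7][N:8]=[CH:4][O:3]2)n1`

`FC(F)(F)[C:4]#[N+:8][O-:7].c1coc([CH:5]=[O:3])n1>>FC(F)(F)[C:4]1=[N:8][O:7][C@@H:5](c2ncco2)[O:3]1`

Each of the two reactions drawn here, read from left to right, is a 1,3-dipolar cycloaddition of a nitrile oxide to a carbonyl group.

A single change separates the two structures: the substituent on C4, the carbon of the nitrile oxide, is hydrogen in the hydrogen member and trifluoromethyl in the trifluoromethyl member. In both members the nitrile oxide is an open chain of three atoms, with C4 triple-bonded to N8 and N8 singly bonded to O7; N8 carries the formal positive charge and O7 the formal negative one. Its partner is the same aldehyde in both: an oxazole ring bearing a formyl group on the ring carbon between the ring nitrogen and the ring oxygen, with C5 as the formyl carbon and O3 as the formyl oxygen. Two bonds form, C4-O3 and O7-C5. No bond is drawn as breaking; C4-N8 goes from triple to double and O3-C5 drops to a single bond. The changed group stands directly on an atom that gains a bond, and its own carbon-fluorine bonds are drawn alike on both sides. Each product is a five-membered ring of C4, N8, O7, C5 and O3, in which C5 bears a hydrogen atom and the oxazole ring, and C4 keeps the substituent it began with.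

One set of geometries, from B3LYP-D3(BJ)/def2-SVP, serves both kinds of energy, and the harmonic frequencies come from there too; at 1.0 kcal/mol or less a gap counts as too close to call; a barrier means, for both members, the height above the separated molecules; all barriers here come from one level, B3LYP-D3(BJ)/def2-SVP, in the gas phase; 298.15 K and 1 atm, ideal gas, are the conditions of the free energies; two freely moving molecules have become one body at the saddle point, which trades translation and rotation for vibration, and the free energy counts this trade where the electronic energy does not.

The hydrogen member comes to a barrier of 12.4 kcal/mol in electronic energy, the trifluoromethyl member to one of 11.3 kcal/mol, a gap of 1.1 kcal/mol with the trifluoromethyl member as the lower.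

The hydrogen member's barrier stands at 24.7 kcal/mol and the trifluoromethyl member's at 24.5 kcal/mol in free energy; with 0.2 kcal/mol between the two, the barriers are too close to call.

The hydrogen member's barrier moves by +12.3 kcal/mol from electronic energy to free energy, the trifluoromethyl member's by +13.2 kcal/mol; the trifluoromethyl member's barrier less the hydrogen member's makes a gap of -1.1 kcal/mol before the change and of -0.2 kcal/mol after, a move of 0.9 kcal/mol.

Among 38 counted pairs that 39 reactions of the class form, 13.4 kcal/mol is the median size of a barrier's move and 0.6 kcal/mol that of a gap's; eight of ten gaps move by 1.4 kcal/mol or less; the order that is called in electronic energy, in 33 pairs, stands in free energy in 28, is turned round in none and is too close to call in 5; the count takes in this pair too.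

When a further pair of the class is taken up, take the gap in electronic energy as the estimate of the gap in free energy, usually to within 1.4 kcal/mol; a barrier by itself moves by 13.4 kcal/mol in the median, at least twice as far as a gap (0.6 kcal/mol); the 1.4 kcal/mol comes from the spread of the gaps' moves and says nothing of the error of the harmonic treatment.

This pair's gap moves by 0.9 kcal/mol, within the allowance of 1.4 kcal/mol; the order of the two is called in electronic energy and too close to call in free energy.

How often such an estimate holds was counted on some computed cases of the class; for further cases it may hold less often.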